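`C[C@H:6]1[CH:8]=[C:2](C=O)[CH2:1][C:7]1=[O:4]>>C/[CH:6]=[CH:8]/[C:2](C=O)=[CH2:1].[C-:7]#[O+:4]`

`C[C@@H:6]1[CH:8]=[C:2](Br)[CH2:1][C:7]1=[O:4]>>C/[CH:6]=[CH:8]/[C:2](Br)=[CH2:1].[C-:7]#[O+:4]`

The pair shown is made of two reactions of a single class: from left to right as drawn, a cheletropic loss of carbon monoxide from a cyclic ketone to a diene each time.

The formyl member and the bromo member have the same kind of left-hand side: one molecule, a five-membered cyclic ketone that carries a methyl group. In that ring, C7 bears O4 as its carbonyl oxygen and is bonded to C6 and C1, while C8 and C2 share the ring's double bond. On the right-hand side stand two molecules, an open-chain diene and carbon monoxide. C6-C7 and C1-C7 are gone. C7 and O4 make up the carbon monoxide, with C7-O4 drawn as a triple bond. In the diene, C6-C8 and C2-C1 are double bonds that the left-hand side lacks, and C8-C2 drops to a single bond. The one group changed stands on C2: a formyl group in the formyl member, a bromo group in the bromo member. On both sides it sits on an atom whose bonds change, next to C1 and C8; C2 is an end of neither broken bond.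

Gas phase and electronic energy are common to the four reaction energies; lower means further towards the negative; at 1.0 kcal/mol or less apart, two reaction energies are too close to call; the four numbers rest on the structures optimised at B3LYP-D3(BJ)/def2-SVP; one definition serves both members: right-hand side less left-hand side, taken between the separate, relaxed molecules of the two sides.

Taken at B3LYP-D3(BJ)/def2-SVP, the reaction energy is 28.5 kcal/mol in the formyl member's case and 26.9 kcal/mol in the bromo member's: a difference of 1.6 kcal/mol, and the bromo member lies lower.

The reaction energies at ωB97M-V/def2-TZVP are 24.5 kcal/mol (the formyl member) and 22.6 kcal/mol (the bromo member); the bromo member's reaction energy is the lower of the two, by 1.9 kcal/mol.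

Run the bromo member's reaction forwards and the formyl member's backwards, on paper: the energy of that exchange is the bromo member's reaction energy less the formyl member's.

Putting ωB97M-V/def2-TZVP in place of B3LYP-D3(BJ)/def2-SVP shifts the formyl member's reaction energy by -4.0 kcal/mol and the bromo member's by -4.3 kcal/mol; with its sign, the difference is -1.6 kcal/mol before and -1.9 kcal/mol after the change, 0.3 kcal/mol apart.

From 264 reactions of this class 320 pairs were formed and counted: 0.5 kcal/mol is the median size of a difference's change, 4.5 kcal/mol that of a reaction energy's shift; in eight pairs out of ten the change is 1.1 kcal/mol or less; 192 pairs can be ranked at B3LYP-D3(BJ)/def2-SVP, and at ωB97M-V/def2-TZVP the ranking is unchanged in 148, reversed in none and lost, as too close, in 44; this pair is part of that count.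

For a pair of the class that was not counted, the difference at B3LYP-D3(BJ)/def2-SVP serves as the estimate at ωB97M-V/def2-TZVP, to within 1.1 kcal/mol eight times out of ten; the lower member stays the lower in 148 of 192 pairs that can be ranked; one reaction energy alone shifts by 4.5 kcal/mol in the median, at least double the 0.5 kcal/mol of a difference; what is measured is the change of level, not the error of either level.

This pair's own difference changes by 0.3 kcal/mol between the two settings, within the rule's 1.1 kcal/mol; at B3LYP-D3(BJ)/def2-SVP as at ωB97M-V/def2-TZVP, the lower reaction energy belongs to the bromo member.

How often such an estimate holds was counted on some computed cases of the class; for further cases it may hold less often.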